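Question: for the boat-shaped rearrangement of `[CH2:1]=[CH:13][CH2:7][O:11][c:3]1[cH:6][cH:8][cH:9][cH:5][c:2]1C1CC1` into `C=CC[C@@]1(C2CC2)C=CC=CC1=O`, how high is the barrier, how long are the two reacting bonds at the saddle point, and where along the path does that saddle point lie?

The forecaster thought at once of a sigmatropic shift of an allyl aryl ether through a ring of six reacting atoms. The drawn structures say what has to happen. The allyl group hangs on O11 through C7, and its other end is the terminal methylene carbon C1. The ring carbon next to the one that bears oxygen is C2, and C2 carries the cyclopropyl group. In the product the allyl group stands on C2 through C1, so C2-C1 forms. The oxygen is left as a carbonyl oxygen on C3, so O11-C7 breaks, and the allyl double bond moves from C13-C1 to C7-C13. The labelled reaction is `C1CC1[c:2]1[c:3]([O:11][CH2:7][CH:13]=[CH2:1])[cH:6][cH:8][cH:9][cH:5]1>>C1CC1[C@@:2]1([CH2:1][CH:13]=[CH2:7])[C:3](=[O:11])[CH:6]=[CH:8][CH:9]=[CH:5]1`. C2 ends as a carbon with four carbon neighbours, and the six-membered carbocycle of the product is a cyclohexadienone.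

The forecaster reasoned that the benzene ring would have to give up its delocalised bonding in this step, and it expected a high barrier for that cause. It also expected that bonding to an ortho carbon that already bears a substituent would raise the barrier somewhat. The forecaster judged the cyclopropyl group to be small, and it expected no change in the nature of the step from it. The forecaster assumed that a chair would normally be the easier shape, and it expected the boat to cost several units of energy on top. Poorer overlap and eclipsing between the allyl fragment and the ring were the grounds that the forecaster pictured for this extra cost.

On geometry, the forecaster expected the breaking of the bond to oxygen to run somewhat further than the making of the carbon-carbon bond. It expected a long forming contact, and it expected the breaking bond to be stretched to a lesser distance than that contact. The forecaster reasoned that a step which costs the ring its delocalisation should be unfavourable in energy or only mildly favourable. From that the forecaster concluded that the saddle point would be central.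

Now the computed geometry, beginning with the new carbon-carbon contact. The optimised boat saddle point has a C2-C1 distance of 2.34 Å at the transition state, against a C2-C1 distance of 1.58 Å at the product end of the path. The blind forecast of 2.25 Å for C2-C1 at the transition state is 0.09 Å shorter than the calculated value and counts as a hit.

The ether bond comes next. It starts with an O11-C7 distance of 1.43 Å at the reactant end of the path, and the saddle point shows an O11-C7 distance of 2.35 Å at the transition state. For this bond, the forecast of 1.95 Å for O11-C7 is 0.40 Å shorter than the calculated value.

How far each bond has come can also be put in terms of bond order. A word on terms: by bond order is meant the Wiberg bond order in the IAO basis, by charge the IAO charge, at B3LYP-D3(BJ)/def2-SVP. The calculation finds a C2-C1 bond order of 0.30 at the transition state and an O11-C7 bond order of 0.19. In terms of progress, C2-C1 has made 33% of its change in bond order, while O11-C7 has made 80% of its change in bond order. The carbonyl group is taking shape as well, with a C3-O11 bond order of 1.50, and the allyl fragment shows a C7-C13 bond order of 1.57 beside a C13-C1 bond order of 1.41. Over both reacting bonds, the two forming and breaking bonds have made 56% of their change in bond order on average. On the place of the saddle point along the path, the blind forecast that the transition state would be central holds: this is a central transition state.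

What remains is the energy. The convention is this: what follows is electronic energy at PBE0-D3(BJ)/def2-SVP on geometries from B3LYP-D3(BJ)/def2-SVP in the gas phase wherever nothing else is named, with each barrier counted from the reactant at its lowest located minimum. The product side comes with a reaction energy in electronic energy between the separate, relaxed molecules of the two sides at PBE0-D3(BJ)/def2-SVP//B3LYP-D3(BJ)/def2-SVP in the gas phase that comes to 12.6 kcal/mol. The climb to the boat saddle point comes out as a 41.5 kcal/mol barrier in electronic energy above the reactant at its lowest located minimum at PBE0-D3(BJ)/def2-SVP//B3LYP-D3(BJ)/def2-SVP in the gas phase. Set against that number, the blind forecast of 38.0 kcal/mol for the barrier in electronic energy above the reactant at its lowest located minimum at PBE0-D3(BJ)/def2-SVP//B3LYP-D3(BJ)/def2-SVP in the gas phase lies 3.5 kcal/mol under the calculated value.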